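Between `[N-:2]=[N+:4]=[O:1]` and `Fc1ccc([C:9]#[CH:5])cc1` two bonds have to be made: O1 has to bond to one carbon of the triple bond C5-C9, and N2 to the other. No bond has to break outright. O1, N4 and N2 stay joined in one chain, and C5 and C9 stay joined to each other. The chain of three atoms and the pair of carbons close into a ring of five atoms. O1-N4 and N4-N2, each drawn double at the start, end as ring bonds, and C5-C9 goes from a triple bond to a ring bond.

Which carbon goes to which end of the chain? The two carbons differ: C9 bears the fluorophenyl ring, and C5 bears a hydrogen. The two ends differ too: one is the oxygen O1, the other the nitrogen N2. Two pairings exist, and each is a path of its own. On the substituted carbon at nitrogen path, N2-C9 and O1-C5 form: `[N-:2]=[N+:4]=[O:1].Fc1ccc([C:9]#[CH:5])cc1>>Fc1ccc(-[c:9]2[n:2][n:4][o:1][cH:5]2)cc1`. Its product, `Fc1ccc(-[c:9]2[cH:5][o:1][n:4][n:2]2)cc1`, has the fluorophenyl ring on the ring carbon bonded to N2. On the substituted carbon at oxygen path, O1-C9 and N2-C5 form: `[N-:2]=[N+:4]=[O:1].Fc1ccc([C:9]#[CH:5])cc1>>Fc1ccc(-[c:9]2[o:1][n:4][n:2][cH:5]2)cc1`. Its product, `Fc1ccc(-[c:9]2[cH:5][n:2][n:4][o:1]2)cc1`, has the fluorophenyl ring on the ring carbon bonded to O1.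

Three things stay open at this point. How far have the new bonds come at each transition state? How high is each barrier? And can the calculation tell the two paths apart at all?

The first question begins with the substituted carbon at nitrogen path. The reacting atoms form a ring of five atoms, with 2.10 Å for O1-C5 and 2.09 Å for N2-C9 at the transition state of the substituted carbon at nitrogen path. Lengths are one measure. A second measure is bond order: the bond orders are of Wiberg's kind, in the IAO basis, at B3LYP-D3(BJ)/def2-SVP. O1-C5 has made 25% of its change in bond order at the transition state of the substituted carbon at nitrogen path, and N2-C9 has made 29% of its change in bond order.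

The substituted carbon at oxygen path brings the other pairing. Here too the reacting atoms form a ring of five atoms, with 2.22 Å for O1-C9 and 1.99 Å for N2-C5 at the transition state of the substituted carbon at oxygen path. In bond order, O1-C9 has made 21% of its change in bond order, and N2-C5 has made 32% of its change in bond order.

With both saddle points in view, the next question is their height. Unless something else is named, an energy here is an electronic energy at ωB97M-V/def2-TZVP on geometries from B3LYP-D3(BJ)/def2-SVP in the gas phase and a barrier is counted from the separated molecules. Each path has its barrier, and the two stand side by side here: the barrier in electronic energy above the separated molecules at ωB97M-V/def2-TZVP//B3LYP-D3(BJ)/def2-SVP in the gas phase on the substituted carbon at oxygen path, 29.0 kcal/mol, and that on the substituted carbon at nitrogen path, 29.9 kcal/mol, are about the same.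

Can one path be named from these two heights? The barrier in electronic energy above the separated molecules at ωB97M-V/def2-TZVP//B3LYP-D3(BJ)/def2-SVP in the gas phase of the substituted carbon at nitrogen path and that of the substituted carbon at oxygen path lie 0.9 kcal/mol apart, which counts as about the same. The substituted carbon at oxygen path and the substituted carbon at nitrogen path lie too close to name a winner.

What remains is the character of the two transition states. Where do they stand on the way from the separated molecules to the rings? The transition state is early in both paths. Do the two new bonds of the substituted carbon at nitrogen path differ in how far they have come? At the transition state of the substituted carbon at nitrogen path, N2-C9 and O1-C5 are about equally far along.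

The other end of each path is its ring product. How do the two compare in reaction energy? The reaction energy in electronic energy between the separate, relaxed molecules of the two sides at ωB97M-V/def2-TZVP//B3LYP-D3(BJ)/def2-SVP in the gas phase on the substituted carbon at oxygen path, -46.1 kcal/mol, is lower than that on the substituted carbon at nitrogen path, -44.7 kcal/mol.

One last question concerns the energies themselves. What do the same two transition states give at the level of the geometries? The barrier in electronic energy above the separated molecules at B3LYP-D3(BJ)/def2-SVP in the gas phase on the substituted carbon at oxygen path, 23.2 kcal/mol, is lower than that on the substituted carbon at nitrogen path, 24.4 kcal/mol.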